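Notes to self on this step, `CO[B:9](OC)[CH2:5]/[CH:3]=[CH:8]/Cl.C[CH:7]=[O:2]>>CO[B:9](OC)[O:2][C@@H:7](C)[C@H:8](Cl)[CH:3]=[CH2:5]`. Start with what sits where. B9 carries two methoxy groups and the methylene carbon C5. C5 is joined to C3, and C3 is doubly bonded to C8, which bears the chlorine. In the partner `C[CH:7]=[O:2]`, C7 carries a methyl group and is doubly bonded to O2. Reading across to the product: C8-C7 forms, B9-O2 forms and C5-B9 breaks. C3-C5 rises to a double bond, C8-C3 drops to a single bond and O2-C7 drops to a single bond. At the transition state the reacting atoms make a ring of six atoms, in the boat shape.

What would one say without numbers? The forecaster reasoned that the methoxy groups feed lone-pair density into boron and weaken its pull on the aldehyde oxygen, which should push the barrier up. It reasoned that the chlorine on the attacking carbon would make the alkene a poorer nucleophile and add somewhat to the barrier. The forecaster thought the boat brings the aldehyde methyl group and the boron substituents into eclipsing contact, so that this path should lie above a chair path. For the reaction energy, the forecaster argued that a boron-oxygen bond and a carbon-carbon single bond are bought with a carbon-boron bond and a carbonyl pi bond, so the step should release energy. It expected the chlorine's lost conjugation with the alkene to take a bit of that back.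

Now the convention for everything below: the level is ωB97M-V/def2-TZVP//B3LYP-D3(BJ)/def2-SVP in the gas phase and the energies are given in electronic energy, unless something else is named; a barrier is counted from the separated molecules. With that fixed, the saddle point stands at a 14.6 kcal/mol barrier in electronic energy above the separated molecules at ωB97M-V/def2-TZVP//B3LYP-D3(BJ)/def2-SVP in the gas phase. The blind forecast of 19.0 kcal/mol for the barrier in electronic energy above the separated molecules at ωB97M-V/def2-TZVP//B3LYP-D3(BJ)/def2-SVP in the gas phase came out 4.4 kcal/mol too high. The calculation also has a reaction energy of -44.3 kcal/mol in electronic energy between the separate, relaxed molecules of the two sides at ωB97M-V/def2-TZVP//B3LYP-D3(BJ)/def2-SVP in the gas phase. On the energy of the whole step, the blind forecast of -28.0 kcal/mol for the reaction energy in electronic energy between the separate, relaxed molecules of the two sides at ωB97M-V/def2-TZVP//B3LYP-D3(BJ)/def2-SVP in the gas phase came out 16.3 kcal/mol too high.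

Same saddle point, other zero. The two partners form a complex on the way in, and counting from it gives a 21.6 kcal/mol barrier in electronic energy above the complex of the two partners at ωB97M-V/def2-TZVP//B3LYP-D3(BJ)/def2-SVP in the gas phase. At the geometry's own level, counted from the complex of the two partners the barrier in electronic energy at B3LYP-D3(BJ)/def2-SVP in the gas phase is 10.4 kcal/mol higher than counted from the separated molecules. The depth of the complex is no sharp number here: in a double-zeta basis close partners borrow each other's basis functions, and that lowers both the complex and the transition state by a few kcal/mol against the separated molecules.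

Same geometries, other levels: on the geometries optimised at B3LYP-D3(BJ)/def2-SVP, the saddle point's and those of the minima on both sides, the barrier in electronic energy above the separated molecules in the gas phase comes to 7.6 kcal/mol at B3LYP-D3(BJ)/def2-SVP, 9.1 kcal/mol at B3LYP-D3(BJ)/6-31G(d), 11.9 kcal/mol at M06-2X/6-311+G(d,p), 12.4 kcal/mol at M06-2X/def2-TZVP and 14.6 kcal/mol at ωB97M-V/def2-TZVP. Written as shifts, going from B3LYP-D3(BJ)/def2-SVP to B3LYP-D3(BJ)/6-31G(d)//B3LYP-D3(BJ)/def2-SVP, in electronic energy in the gas phase, raises the barrier, counted from the separated molecules, by 1.5 kcal/mol. Next, going from B3LYP-D3(BJ)/def2-SVP to M06-2X/6-311+G(d,p)//B3LYP-D3(BJ)/def2-SVP, in electronic energy in the gas phase, raises the barrier, counted from the separated molecules, by 4.3 kcal/mol. Finally, going from B3LYP-D3(BJ)/def2-SVP to M06-2X/def2-TZVP//B3LYP-D3(BJ)/def2-SVP, in electronic energy in the gas phase, raises the barrier, counted from the separated molecules, by 4.8 kcal/mol.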